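`Cc1c(NC(=O)c2cccc(C#N)c2)cnc2c1[c:9]([CH:6]1[CH2:3][CH2:8][N:4]([C:2](C3CC3)=[O:1])[CH2:7][CH2:5]1)cn2C`

Two groups sit directly on the moving ring. At C6 hangs a fused aromatic bicycle, attached through C9, and at N4 sits a cyclopropyl carbonyl, with C2 bonded to N4 and double-bonded to O1. The bicycle also has a methyl on its pyrrole nitrogen, another methyl on the pyridine carbon beside the fusion carbon that holds C9, and an amide leading out to a cyanophenyl ring.

Here is the whole molecule: `Cc1c(NC(=O)c2cccc(C#N)c2)cnc2c1[c:9]([CH:6]1[CH2:3][CH2:8][N:4]([C:2](C3CC3)=[O:1])[CH2:7][CH2:5]1)cn2C`

The motion is a piperidine ring moving out of its chair. All of C3, C8, N4, C7, C5 and C6 take part, while the bicycle and the carbonyl ride along on C6 and N4. Behind both energies and geometries stands a neural network potential, OrbMol v2.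

What the drawing leaves open, for me at least: Which way does C9 point from C6 in the starting chair? What shape does the ring reach at the far end of the path? How deep is the pucker at each stop? How far does N4 leave the plane of its neighbours at the top of the path? And what does the trip cost?

Taking these in order, C9 on C6 is equatorial in the starting chair. The two minima are a chair and a twist-boat. The potential aims to copy ωB97M-V/def2-TZVPD.

Now the ring depth: the total pucker of the ring reads 0.63 Å at the transition state, against 0.57 Å in the chair and 0.80 Å in the twist-boat. For the amide end, the departure from flat about N4-C2 is about 5° at the saddle point.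

Barriers count from the first minimum, as gas-phase electronic energy. Leaving the chair takes a climb of 6.4 kcal/mol to the saddle point. The path was followed from a single initial conformer.

My notes for the twist-boat list 3.1 kcal/mol for the reverse step, and the end lies 3.3 kcal/mol above the start. Other ways out of this chair, and the other chair, were not computed.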